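`CO[C:7]1=[N:2][C@H:1](C2OCCO2)[CH2:6]1>>CO[C:7](/[N:2]=[CH:1]/C1OCCO1)=[CH2:6]`

`CO[C:7]1=[N:2][C@H:1](OC(F)(F)F)[CH2:6]1>>CO[C:7](/[N:2]=[CH:1]/OC(F)(F)F)=[CH2:6]`

Each of the two reactions drawn here, read from left to right, is a four-electron ring opening of a 1-azetine.

The single change between the two structures is the group on C1. The 1,3-dioxolan-2-yl member carries a five-membered ring with two oxygens, joined through the carbon that stands between those oxygens; the trifluoromethoxy member carries a trifluoromethyl group joined through an oxygen. Everything else is drawn alike. Each reactant is a four-membered ring with one nitrogen. Around that ring run C1, N2, C7 and C6, with a double bond between C7 and N2. C7 bears a methoxy group, C6 is a methylene carbon, and C1 bears a hydrogen beside the varied group. In both reactions C6-C1 breaks, and this opens the ring. C7-N2 drops to a single bond, C6-C7 rises to a double bond, and N2-C1 rises to a double bond. The varied group therefore stands directly on a reacting atom, one end of the breaking bond. Each product is an open chain of the same four atoms: the methylene carbon C6 is double-bonded to C7, which keeps its methoxy group and is singly bonded to N2, and N2 is double-bonded to C1, which keeps its hydrogen and the varied group.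

A gap is called only where it is larger than 1.0 kcal/mol; the geometries come from B3LYP-D3(BJ)/def2-SVP for both levels; every barrier below is an electronic energy in the gas phase; both members' barriers are counted from the reactant at its lowest located minimum.

At B3LYP/def2-SVP the calculation gives 37.3 kcal/mol for the 1,3-dioxolan-2-yl member and 29.9 kcal/mol for the trifluoromethoxy member; the gap is 7.4 kcal/mol, and the lower barrier is the trifluoromethoxy member's.

For the 1,3-dioxolan-2-yl member the barrier at B3LYP-D3(BJ)/def2-SVP is 38.1 kcal/mol, for the trifluoromethoxy member it is 29.2 kcal/mol; the trifluoromethoxy member's is the lower by 8.9 kcal/mol.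

Going from B3LYP/def2-SVP to B3LYP-D3(BJ)/def2-SVP, the barrier of the 1,3-dioxolan-2-yl member moves by +0.8 kcal/mol, that of the trifluoromethoxy member by -0.7 kcal/mol; the trifluoromethoxy member's barrier less the 1,3-dioxolan-2-yl member's makes a gap of -7.4 kcal/mol before the change and of -8.9 kcal/mol after, a move of 1.5 kcal/mol.

Over 399 counted pairs, made of 336 reactions of this class, a single barrier moves by a median of 0.3 kcal/mol, the gap of a pair by a median of 0.2 kcal/mol, signs left aside; eight of ten gaps stay within 0.8 kcal/mol; where the gap is called at B3LYP/def2-SVP, in 266 pairs, the order holds at B3LYP-D3(BJ)/def2-SVP in 254, turns in none and is too close to call in 12; this pair is among those counted.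

With a further pair of the class in view, carry the gap over from B3LYP/def2-SVP to B3LYP-D3(BJ)/def2-SVP unchanged and allow 0.8 kcal/mol, which covers eight cases of ten; against a gap's 0.2 kcal/mol, a barrier's own median move is 0.3 kcal/mol: more, but not twice as much; these numbers leave aside how near either level comes to the truth.

For this pair the gap's move is 1.5 kcal/mol: beyond the 0.8 kcal/mol that covers eight cases of ten; and the order stands: the lower barrier is the trifluoromethoxy member's at B3LYP/def2-SVP and at B3LYP-D3(BJ)/def2-SVP.

How often such an estimate holds was counted on some computed cases of the class; for further cases it may hold less often.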